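Read as drawn, the alkene `CC(C)(C)[CH:9]=[C:2](C)C` has two unlike carbons at its double bond: C2 carries two methyl groups, while C9 carries one hydrogen and a tert-butyl group. Its partner `[CH2:8]=[N+:5]=[N-:6]` has a methylene end, C8, joined to the central nitrogen N5, which in turn is joined to the terminal nitrogen N6. N5 bears the formal positive charge and N6 the formal negative charge. C8 and N6 are the two ends that must find an alkene carbon, and there are two ways of pairing them.

On the methyl-bearing carbon at nitrogen path, drawn as `[CH2:8]=[N+:5]=[N-:6].CC(C)(C)[CH:9]=[C:2](C)C>>CC(C)(C)[C@@H:9]1[CH2:8][N:5]=[N:6][C:2]1(C)C`, C8-C9 and N6-C2 form. The gem-dimethyl carbon then stands bonded to N6, and the carbon with the tert-butyl group stands bonded to C8. On the methyl-bearing carbon at carbon path, drawn as `[CH2:8]=[N+:5]=[N-:6].CC(C)(C)[CH:9]=[C:2](C)C>>CC(C)(C)[C@@H:9]1[N:6]=[N:5][CH2:8][C:2]1(C)C`, C8-C2 and N6-C9 form. Here the gem-dimethyl carbon stands bonded to C8, and the carbon with the tert-butyl group stands bonded to N6. Each product is a five-membered ring made of C8, N5, N6 and the two former alkene carbons. In each, C8-N5 drops to a single bond, and the bond between C2 and C9 drops to a single bond as well. The same atoms react on both paths, and only the pairing differs.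

The forecaster reasoned that the partner with the methylene end would act as the nucleophile toward this neutral alkene. The forecaster argued that the landing site of C8 would decide between the two pairings. C9 should offer the larger orbital coefficient and the open approach. Bonding C8 to C2 would force it between two methyl groups, and it would build a quaternary centre at an energetic cost. The forecaster thought that the tert-butyl group on C9 could rotate away, and that the hydrogen on C9 would leave an open side for C8. N6 should then reach C2 through a long contact that would tolerate the extra substitution. The forecaster reasoned that the two alkyl groups on C2 would stabilise developing partial positive character there. The forecaster expected that the methyl-bearing carbon at nitrogen path would have the lower barrier.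

Unless the sentence names something else, read every energy as electronic energy at ωB97M-V/def2-TZVP on geometries from B3LYP-D3(BJ)/def2-SVP in the gas phase and every barrier as measured from the separated molecules. On the barriers of the two paths, the blind forecast that the methyl-bearing carbon at nitrogen path would have the lower barrier does not hold: the barrier in electronic energy above the separated molecules at ωB97M-V/def2-TZVP//B3LYP-D3(BJ)/def2-SVP in the gas phase on the methyl-bearing carbon at carbon path, 20.4 kcal/mol, and that on the methyl-bearing carbon at nitrogen path, 19.9 kcal/mol, are about the same.

The next question concerns the two saddle points, and in each of them the reacting atoms form a ring of five. By bond order is meant the Wiberg bond order in the IAO basis, at B3LYP-D3(BJ)/def2-SVP. With C8 reaching for C9, the optimised structure has 2.28 Å for C8-C9 and 2.28 Å for N6-C2 at the transition state of the methyl-bearing carbon at nitrogen path. How far have these two bonds come? C8-C9 has covered 35% of the way to its product bond order, and N6-C2 has covered 30% of the way to its product bond order. With C8 reaching for C2, the new contacts come to 2.22 Å for C8-C2 and 2.34 Å for N6-C9 at the transition state of the methyl-bearing carbon at carbon path. The same question applies to this pair. C8-C2 has covered 36% of the way to its product bond order, and N6-C9 has covered 30% of the way to its product bond order. The transition state is early in both paths.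

Set side by side, the barrier in electronic energy above the separated molecules at ωB97M-V/def2-TZVP//B3LYP-D3(BJ)/def2-SVP in the gas phase of the methyl-bearing carbon at nitrogen path and that of the methyl-bearing carbon at carbon path lie 0.5 kcal/mol apart, which counts as about the same. The methyl-bearing carbon at nitrogen path and the methyl-bearing carbon at carbon path lie too close to name a winner.

The two ring products differ in the neighbours of the gem-dimethyl carbon, and for them the reaction energy in electronic energy between the separate, relaxed molecules of the two sides at ωB97M-V/def2-TZVP//B3LYP-D3(BJ)/def2-SVP in the gas phase on the methyl-bearing carbon at carbon path, -38.7 kcal/mol, and that on the methyl-bearing carbon at nitrogen path, -39.1 kcal/mol, are about the same. A last comparison returns to the barriers themselves, and the barrier in electronic energy above the separated molecules at B3LYP-D3(BJ)/def2-SVP in the gas phase on the methyl-bearing carbon at carbon path, 16.2 kcal/mol, and that on the methyl-bearing carbon at nitrogen path, 16.0 kcal/mol, are about the same.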